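B: How high is the barrier to the one new bond in this step?

A: Begin with the drawn structures: `c1c2c(ccc1-c1c(n[nH]c1C)-c1cc(c(OCC(=O)O)[c:2]c1OC[CH:7]=[CH2:3])CC)OCCCO2>>C1COc2c(OC1)ccc(c2)-c1c(-c2c3OC[C@H:7]([CH2:3])[c:2]3c(c(c2)CC)OCC(O)=O)n[nH]c1C`.

B: Which bonds change?

A: C7-C2 forms, and C3-C7 drops to a single bond. In the product, C3 is a methylene carbon that carries the radical.

B: What sits next to the reacting atoms?

A: C2 is the ring carbon bearing the radical. One of its ring neighbours carries the allyl ether oxygen, and the other carries the oxygen of the carboxylic acid side chain. C7 is the inner alkene carbon, joined through a methylene group to the ether oxygen, and C3 is the terminal alkene carbon.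

The step is a closure of a five-membered ring by an aryl radical onto an allyl group.

B: What is the alkene bond like in the reactant?

A: The reactant has C3-C7 measuring 1.32 Å in the path's first minimum.

B: And how far apart are the two ring-closing atoms at the saddle point?

A: The transition state shows C7-C2 of length 2.27 Å at the transition state, beside C3-C7 of length 1.35 Å at the saddle.

B: And in the product?

A: The product has C7-C2 of length 1.52 Å at the end of the path, beside C3-C7 measuring 1.49 Å at the product end of the path.

B: Now the energies. What do they rest on?

A: Behind both geometries and energies stands the neural network potential OrbMol v2. For what comes next, the zero is the starting minimum, with gas-phase electronic energy.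

B: So how high is it?

A: This step has a barrier of 4.0 kcal/mol. The barrier rests on one starting conformer.

B: And where does the step finish?

A: The calculation puts it at a reaction energy of -28.8 kcal/mol, from start to end of the path. The potential stands in for ωB97M-V/def2-TZVPD.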